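`COc1cccc([C:2]#[N+:6][N-:5][C:9](OC)=[CH2:4])c1`

What becomes of the barrier of this ring closure when the 3-methoxyphenyl group on C2 is replaced by a 4-cyanophenyl group? The reaction of the 3-methoxyphenyl member is drawn as `COc1cccc([C:2]#[N+:6][N-:5][C:9](OC)=[CH2:4])c1>>COc1cccc([C:2]2=[N:6][N:5]=[C:9](OC)[CH2:4]2)c1`, and the partner that carries the other group is `[CH2:4]=[C:9]([N-:5][N+:6]#[C:2]c1ccc(C#N)cc1)OC`. Both open chains run from C2 through N6 and N5 to C9, and C9 bears a methoxy group and the methylene end C4. C2 is joined to N6 by a triple bond, N6 carries the positive formal charge and N5 the negative one.

The drawn change is a closure between the two ends of this chain: the new bond C2-C4 forms. C9-C4 drops to a single bond and N5-C9 rises to a double bond, while C2-N6 is drawn as a double bond in the product. The formal charges are gone from the drawn product, which contains a five-membered ring.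

The aryl ring is bonded directly to C2, an atom that gains a bond. The substituent that differs stands on that ring, at a remove from the reacting atoms: a methoxy group in the meta position of one member, a cyano group in the para position of the other. Three questions are open. Does a change at this site move the barrier at all? Does the forming bond look different at the saddle point? Does the end of the step shift?

The level is ωB97M-V/def2-TZVP//B3LYP-D3(BJ)/def2-SVP in the gas phase, the energies are given in electronic energy and a barrier is counted from the reactant at its lowest located minimum, unless something else is named. For the barrier, going from the 3-methoxyphenyl member to the 4-cyanophenyl member lowers the barrier in electronic energy above the reactant at its lowest located minimum at ωB97M-V/def2-TZVP//B3LYP-D3(BJ)/def2-SVP in the gas phase by 1.3 kcal/mol, from 12.1 kcal/mol to 10.8 kcal/mol.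

The group stands on C2, and the bond to examine at the transition state is C2-C4. The bond orders are of Wiberg's kind, in the IAO basis, at B3LYP-D3(BJ)/def2-SVP. For this bond, the two members are about the same in the C2-C4 distance and the share of its change in bond order that C2-C4 has made, all at the transition state. As for the position on the path, the transition state is early in both members.

The ring-closed structures come next, and the reaction energy in electronic energy between the reactant and the product, each at its lowest located minimum at ωB97M-V/def2-TZVP//B3LYP-D3(BJ)/def2-SVP in the gas phase for the 4-cyanophenyl member, -58.3 kcal/mol, is lower than that for the 3-methoxyphenyl member, -55.9 kcal/mol. Finally, the barrier in electronic energy above the reactant at its lowest located minimum at B3LYP-D3(BJ)/def2-SVP in the gas phase for the 4-cyanophenyl member, 13.7 kcal/mol, is lower than that for the 3-methoxyphenyl member, 14.8 kcal/mol.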